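One new bond has to be made and one old bond has to be broken in `FC(F)(F)O/[CH:2]=[CH:8]/[CH2:4][O:6][CH:1]=[CH2:5]`: C5-C2 forms and O6-C4 breaks. Four other bonds change their order in the same step. C1-O6 rises to a double bond, C4-C8 rises to a double bond, C5-C1 drops to a single bond, and C8-C2 drops to a single bond. Reading along the chain, C5 is the methylene end of a vinyl group and is double-bonded to C1, and C1 is joined to O6. O6 is joined to C4, a methylene carbon, and C4 is joined to C8. C8 is double-bonded to C2, and C2 carries an oxygen that bears the trifluoromethyl group. The atoms C5 and C2 stand at the two ends of this chain of six atoms, so the new bond joins the ends of the chain, and O6-C4 is its middle bond. The whole change is `FC(F)(F)O/[CH:2]=[CH:8]/[CH2:4][O:6][CH:1]=[CH2:5]>>FC(F)(F)O[C@@H:2]([CH2:5][CH:1]=[O:6])[CH:8]=[CH2:4]`. In the product, O6 and C1 belong to an aldehyde group, C8 and C4 form a terminal alkene, and C2 has become a stereocentre carrying hydrogen, the oxygen substituent, C5 and C8.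

Both paths make and break exactly these bonds, and on both the reacting atoms form a ring of six atoms at the transition state. The paths go by the shape of that ring: chair for one and boat for the other. The chair path leads to `[CH2:4]=[CH:8][C@H:2]([CH2:5][CH:1]=[O:6])OC(F)(F)F` and the boat path to `[CH2:4]=[CH:8][C@@H:2]([CH2:5][CH:1]=[O:6])OC(F)(F)F`, two drawn structures that are mirror images; the configuration drawn at C2 is arbitrary, since the reactant is achiral and each path gives both enantiomers equally. This leaves several questions open. How far have the two changing bonds come on each path? How high is each barrier? What separates the two transition states?

The charges are IAO charges and the bond orders are of Wiberg's kind, in the IAO basis, at B3LYP-D3(BJ)/def2-SVP. The optimised chair structure has 2.33 Å for C5-C2 and 1.96 Å for O6-C4 at the chair transition state. Which of the two bonds has come further there? At the chair transition state, O6-C4 is further along than C5-C2. On the boat path, the saddle point shows 2.38 Å for C5-C2 and 2.00 Å for O6-C4 at the boat transition state. The same two bonds are now compared in this structure: O6-C4 is further along than C5-C2 at the boat transition state. Where do the two saddle points stand on their paths? In the calculation, the transition state is central in both paths.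

The energies come next. The level is ωB97M-V/def2-TZVP//B3LYP-D3(BJ)/def2-SVP in the gas phase and the energies are given in electronic energy, unless something else is named; a barrier is counted from the reactant at its lowest located minimum. From the chair path to the boat path the barrier in electronic energy above the reactant at its lowest located minimum at ωB97M-V/def2-TZVP//B3LYP-D3(BJ)/def2-SVP in the gas phase goes up by 3.4 kcal/mol, from 34.3 kcal/mol to 37.7 kcal/mol. With both barriers in view, the chair path is favoured over the boat path, of the paths computed.

What sets the two transition states apart? The new bond is the place to begin: C5-C2 at the chair transition state, 2.33 Å, is shorter than that bond at the boat transition state, 2.38 Å. For the breaking bond, O6-C4 at the boat transition state, 2.00 Å, is longer than that bond at the chair transition state, 1.96 Å. Now the charges on the four atoms at the ends of these two bonds: the two paths are about the same in the charge on C5, the charge on O6, the charge on C4 and the charge on C2, all at the transition state. And what of the products of the two paths? In the calculation, the reaction energy in electronic energy between the separate, relaxed molecules of the two sides at ωB97M-V/def2-TZVP//B3LYP-D3(BJ)/def2-SVP in the gas phase on the chair path, -18.2 kcal/mol, and that on the boat path, -18.2 kcal/mol, are about the same. For the method that produced the geometries, the barrier in electronic energy above the reactant at its lowest located minimum at B3LYP-D3(BJ)/def2-SVP in the gas phase on the chair path, 28.9 kcal/mol, is lower than that on the boat path, 31.6 kcal/mol.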